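Notes for later, one radical step: `C(OCCO)n1c(=O)[nH]c(c(C)[c:5]1[CH:7]=[CH2:1])=O.C1C[CH:3]CCC1>>O=c1n([c:5]([CH:7][CH2:1][CH:3]2CCCCC2)c(c([nH]1)=O)C)COCCO`.

The forecaster's first thought was that a pi bond given up for a sigma bond should make this step clearly exothermic. As drawn, the step is an addition of a carbon radical at the unsubstituted end of a vinyl arene. The vinyl group stands on ring carbon C5, and its methylene end C1 is the carbon that meets C3 of the cyclohexyl radical.

The forecaster pictured an early transition state with a long forming C1-C3 bond. It reasoned that the cyclohexyl radical was a nucleophilic partner for a vinyl group on an electron-poor ring carbon. A polar match of that kind should lower the barrier. Attack at the unhindered terminal carbon should help as well, and so should the spread of the new radical at C7 into the ring.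

Other effects should work against this. The forecaster thought that the ring methyl group and the substituted ring nitrogen beside C5 would twist the vinyl group out of the ring plane. That twist should weaken conjugation and leave less of the stabilization at the transition state. The ring hydrogens of the secondary radical should also cost something. Counting from the two partners in contact should add a small price for the contact given up, though some of it should survive. The forecaster concluded with one figure for the barrier and one for C1-C3 in the transition state.

The source of energies and coordinates is OrbMol v2, which is a neural network potential. The measure is gas-phase electronic energy, from the partners' complex.

The computation gives an 8.0 kcal/mol barrier. The blind forecast of 6.5 kcal/mol for the barrier turned out 1.5 kcal/mol too low. The step as a whole comes with a reaction energy that comes to -28.3 kcal/mol from start to end of the path. The barrier is counted from one conformer and arrangement of the partners, and a lower one may exist.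

Now the geometry. The vinyl double bond shows a C1-C7 separation of 1.33 Å in the path's first minimum, C1-C7 at 1.35 Å at the saddle point and C1-C7 at 1.49 Å at the product end. The link from C7 to the ring has C7-C5 at 1.48 Å at the path's reactant end, C7-C5 at 1.46 Å in the transition structure and C7-C5 at 1.38 Å at the path's end. For the new bond the optimised structures have C1-C3 measuring 1.55 Å at the product end and C1-C3 at 2.37 Å in the transition state. The guess of 2.30 Å for C1-C3 ended up 0.07 Å too short. The potential imitates ωB97M-V with def2-TZVPD.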